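`FC(F)(F)[C:7]([O:5][CH2:4][CH:1]=[CH2:3])=[S:8]>>FC(F)(F)[C:7](=[O:5])[S:8][CH2:3][CH:1]=[CH2:4]`

`CC(C)(C)[C:7]([O:5][CH2:4][CH:1]=[CH2:3])=[S:8]>>CC(C)(C)[C:7](=[O:5])[S:8][CH2:3][CH:1]=[CH2:4]`

Each of the two reactions drawn here, read from left to right, is a [3,3] rearrangement of an O-allylic thiono compound to the S-allylic thiolo compound, drawn as one step.

The single change between the two structures is the group on C7: a trifluoromethyl group in the trifluoromethyl member, a tert-butyl group in the tert-butyl member. Everything else in the two drawings is identical. Each reactant is a thiono compound in which C7 carries that group, a double bond to S8 and a single bond to O5. O5 in turn bears an allyl chain, whose methylene carbon C4 is joined to C1, and C1 stands in a double bond to the terminal methylene carbon C3. In both members S8-C3 forms and O5-C4 breaks. Within the chain, C1-C3 drops to a single bond and C4-C1 rises to a double bond. Around C7, S8-C7 drops to a single bond and C7-O5 rises to a double bond. The changed group sits on C7, an atom that stays bonded to both S8 and O5 and stands next to these two atoms, at which a bond forms or breaks. Each product is a thiolo compound, with the allyl chain now attached to S8 through C3 and the group still on C7.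

The two barriers have the same kind of zero: the reactant at its lowest located minimum; electronic energy and the level B3LYP-D3(BJ)/def2-SVP apply to every barrier here; no structure is optimised anew in the solvent model: the geometries are the gas-phase ones; two barriers that lie 1.0 kcal/mol or less apart count as too close to call.

For the trifluoromethyl member the barrier in the gas phase is 24.9 kcal/mol, for the tert-butyl member it is 27.6 kcal/mol; between the two lies a gap of 2.7 kcal/mol, the trifluoromethyl member being the lower.

In a conductor-like polarizable continuum model of acetonitrile the barrier is 22.5 kcal/mol for the trifluoromethyl member and 26.3 kcal/mol for the tert-butyl member, a gap of 3.8 kcal/mol with the trifluoromethyl member as the lower.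

Between the gas phase and the conductor-like model of acetonitrile the two barriers move by -2.4 kcal/mol (the trifluoromethyl member) and -1.3 kcal/mol (the tert-butyl member): the gap (the tert-butyl member's barrier less the trifluoromethyl member's) goes from +2.7 kcal/mol to +3.8 kcal/mol and so moves by 1.1 kcal/mol.

Over 143 counted pairs, made of 121 reactions of this class, 1.6 kcal/mol is the median size of a barrier's move and 0.5 kcal/mol that of a gap's; eight of ten gaps move by 1.3 kcal/mol or less; where the gap is called in the gas phase, in 79 pairs, the order holds in the conductor-like model of acetonitrile in 53, turns in none and is too close to call in 26; this pair is among those counted.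

With a further pair of the class in view, carry the gap over from the gas phase to the conductor-like model of acetonitrile unchanged and allow 1.3 kcal/mol, which covers eight cases of ten; the barriers themselves move at least twice as far: 1.6 kcal/mol in the median against 0.5 kcal/mol; the 1.3 kcal/mol comes from the spread of the gaps' moves and says nothing of the error of the continuum model.

For this pair the gap's move is 1.1 kcal/mol: within the 1.3 kcal/mol that covers eight cases of ten; and the order stands: the lower barrier is the trifluoromethyl member's in the gas phase and in the conductor-like model of acetonitrile.

How often such an estimate holds was counted on some computed cases of the class; for further cases it may hold less often.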